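Notes to self on `C[C:3]1=N[CH2:1][C:6](C)=[N:4]1>>C[C:3]1=N[CH2:1]1.C[C:6]#[N:4]`. The reactant `C[C:6]1=[N:4][C:3](C)=N[CH2:1]1` is a five-membered ring holding two nitrogens and one saturated carbon. That carbon is C1, a methylene group. One of its ring neighbours is C6, which carries a methyl group and is drawn with a double bond to N4. N4 is singly bonded to C3, which carries the other methyl group and has a double bond to the unlabelled ring nitrogen. That nitrogen is the second neighbour of C1, and it stays attached to both C1 and C3 on the product side.

Now the bookkeeping. C1-C6 breaks and C3-N4 breaks, which cuts C6, N4 and the methyl group on C6 out of the ring as `C[C:6]#[N:4]`. C1-C3 forms, and with the unlabelled nitrogen this closes the three-membered ring of `C[C:3]1=N[CH2:1]1`. The four reacting atoms C1, C3, N4 and C6 make up a four-membered ring at the transition state.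

What would one say from the drawings alone? The forecaster reasoned that the ring is steadied by conjugation of its two double bonds. It thought the small-ring product costly and expected the nitrile to give too little back in return. It therefore expected a transition state that looks like the products, with the breaking bonds largely gone. The forecaster argued that C1 has to reach over the ring to C3, so the new bond should be only partly made. It judged that the stretch in C1-C6 would remove a large share of that bond's order, while the long C1-C3 contact would have picked up only a fraction. The two methyl groups were thought to help a little without changing the picture.

On to the saddle-point geometry. For the three bonds the calculation gives 1.66 Å for C1-C3 and 1.99 Å for C1-C6 and 1.83 Å for C3-N4 at the transition state. On the forming bond: the forecast of 2.05 Å for C1-C3 is 0.39 Å longer than the calculated value. On the breaking carbon-carbon bond: the forecast of 2.10 Å for C1-C6 is 0.11 Å longer than the calculated value and counts as a hit.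

How far has each bond come? A definition for later reference: by bond order is meant the Wiberg bond order in the IAO basis, by charge the IAO charge, at B3LYP-D3(BJ)/def2-SVP on the data set's geometries. The calculation finds a C1-C3 bond order of 0.56 at the transition state, a C1-C6 bond order of 0.40 and a C3-N4 bond order of 0.48. Expressed as shares of each bond's own change: C1-C3 has made 57% of its change in bond order, and C1-C6 has made 59% of its change in bond order. For the carbon-nitrogen bond, C3-N4 has made 56% of its change in bond order. On the two bonds at C1: the blind forecast that C1-C6 would be further along than C1-C3 at the transition state does not hold: C1-C6 and C1-C3 are about equally far along at the transition state. As for where this puts the transition state between the two sides, the saddle point is central. The breaking bonds are less far gone than in the product-like transition state that the forecaster expected. The nitrile fragment is worth a look as well, and there the calculation gives a C6-N4 bond order of 2.20 at the transition state.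

How is charge spread over the four-membered ring? The calculation puts a charge of -0.25 e on C1 and a charge of 0.33 e on C3. On the departing fragment it gives a charge of 0.17 e on C6 and a charge of -0.33 e on N4.

Only now the energies. Convention for these notes: what follows is electronic energy at B3LYP-D3/TZVP in the gas phase wherever nothing else is named, with each barrier counted from the reactant as the data set optimised it on its own. The saddle point and the energies, at B3LYP-D3/TZVP, come from the RGD1 data set, which assigned the saddle point to this reaction with a trained classifier and reports no path followed from it at a DFT level; ours, on the data set's geometries, are the bond orders and charges, at B3LYP-D3(BJ)/def2-SVP. How high is the climb? The calculation gives a 112.3 kcal/mol barrier in electronic energy at B3LYP-D3/TZVP in the gas phase (above the reactant as the data set optimised it on its own). On the barrier height: the blind forecast of 52.0 kcal/mol for the barrier in electronic energy at B3LYP-D3/TZVP in the gas phase (above the reactant as the data set optimised it on its own) lies 60.3 kcal/mol under the calculated value. Comparing the two sides, the calculation gives a 46.4 kcal/mol reaction energy in electronic energy at B3LYP-D3/TZVP in the gas phase (between the molecules of the two sides, each as the data set optimised it on its own). For the way back, nitrile plus three-membered ring to the five-membered ring, it gives a reverse barrier in electronic energy at B3LYP-D3/TZVP in the gas phase (above the separate products, each as the data set optimised it on its own) that comes to 66.0 kcal/mol.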